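At the reactant end of the path two separate molecules stand intact, and each bond is as drawn. The reaction is `O=[N+]([O-])c1ccc([C:7]#[CH:9])cc1.C1CO[BH:6]O1>>O=[N+]([O-])c1ccc(/[CH:7]=[CH:9]/[B:6]2OCCO2)cc1`. As drawn, from left to right, this step is a hydroboration of an alkyne by a free monomeric borane, boron and hydrogen adding to one side over four centres.

In the alkyne `[CH:9]#[C:7]c1ccc([N+](=O)[O-])cc1`, C9 is the terminal carbon and bears one hydrogen, while C7 bears the benzene ring, and that ring carries a nitro group para to C7. In the borane `[BH:6]1OCCO1`, B6 is bonded to two ring oxygens and to H6. Reading across the arrow, C9 is bonded to B6 on the right and C7 is bonded to the former H6. Two bonds form, C9-B6 and C7-H6, and one breaks, B6-H6. C9-C7 is a triple bond on the left of the arrow and is drawn double on the right. The drawing leaves two matters open: where on the path the transition state lies, and how high it stands. A third is how the reacting atoms stand at that place.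

Two conventions apply here: the level is B3LYP-D3(BJ)/def2-SVP in the gas phase, the energies are given in electronic energy and a barrier is counted from the complex of the two partners, unless something else is named; bond orders are Wiberg bond orders in the IAO basis.

The atoms to watch are C9, B6, C7 and H6, and the distances among them: at 3% of the stretch of the path in which the bonds change, the electronic energy at B3LYP-D3(BJ)/def2-SVP in the gas phase is 24.8 kcal/mol above the complex of the two partners, with C9-B6 at 2.33 Å (bond order 0.14), C7-H6 at 2.30 Å (0.00), B6-H6 at 1.19 Å (0.92).

Where does the transition state lie? 37% of the stretch of the path in which the bonds change lies before the transition state; the three forming and breaking bonds have made 33% of their change in bond order at the transition state, on average: by that measure (under 40% early, over 60% late) it is early; where it lies on the way, in per cent of the stretch, is another measure.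

How high is that transition state? The calculation gives a barrier of 41.2 kcal/mol above the complex of the two partners, in electronic energy at B3LYP-D3(BJ)/def2-SVP in the gas phase. Beside it stands a barrier of 41.2 kcal/mol above the complex of the two partners, in electronic energy at ωB97M-V/def2-TZVP//B3LYP-D3(BJ)/def2-SVP in the gas phase.

And what of C9-B6, C7-H6 and B6-H6 at that height? At 37% of the stretch of the path in which the bonds change, the electronic energy at B3LYP-D3(BJ)/def2-SVP in the gas phase is 41.2 kcal/mol above the complex of the two partners, with C9-B6 at 1.77 Å (bond order 0.52), C7-H6 at 1.70 Å (0.16), B6-H6 at 1.27 Å (0.66).

Which of the two forming bonds, C9-B6 or C7-H6, stands further along at the transition state? At the transition state, C9-B6 is further along than C7-H6. Along the path the bonds change in one stage.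

Past the transition state, the atom to look at is H6, with its bonds C7-H6 and B6-H6: at 75% of the stretch of the path in which the bonds change, the electronic energy at B3LYP-D3(BJ)/def2-SVP in the gas phase is 4.5 kcal/mol above the complex of the two partners, with C9-B6 at 1.53 Å (bond order 0.92), C7-H6 at 1.11 Å (0.82), B6-H6 at 1.75 Å (0.09).

The point at 75% of that stretch is not the path's end: its energy stands 51.7 kcal/mol above the minimum at the product end of the path. The path as a whole has a reaction energy of -47.2 kcal/mol between the minima at the two ends of the path, in electronic energy at B3LYP-D3(BJ)/def2-SVP in the gas phase.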